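We start with two drawings on the board: the first reaction, `CN1[C:1](C)([CH3:7])[C@H:2]1[CH3:14]>>CN([C:1](C)=[CH2:7])[CH:2]=[CH2:14].[H][H]`, and the second reaction, `C[CH2:10][CH:3](O)[CH:5](N)[CH:8]=O>>N/[CH:5]=[CH:3]/O.C[CH2:10][CH:8]=O`. Each arrow begins at one molecule and ends at two, and we read them one at a time.

Take the first reaction and look at what goes in. It is one small molecule, `[CH3:14][C@H:2]1N(C)[C:1]1(C)[CH3:7]`, built around a three-membered ring of one nitrogen and two carbons, C1 and C2. The ring nitrogen carries a methyl group. C1 carries two methyl groups, and one of them is C7, with a hydrogen that we call H7. C2 carries one hydrogen and one methyl group, C14, with a hydrogen that we call H14. Counting heavy atoms gives seven, and every hydrogen sits on carbon. What stands at the right of the arrow? Two things: an open-chain molecule whose nitrogen bears a methyl group, a vinyl group and an isopropenyl group, and molecular hydrogen. The ring is gone.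

Now we go through the bonds one by one. The ring bond C2-C1 breaks, and the nitrogen stays attached to both of its carbons. C14-H14 breaks at the methyl group on C2, and C7-H7 breaks at a methyl group on C1. H14-H7 forms, and it leaves as the hydrogen molecule. C14-C2 rises to a double bond, and C1-C7 rises to a double bond. Each end of the broken ring bond carries a new double bond in the product. That is one bond formed and three broken, in the same step. At the saddle point the reacting atoms form a ring of six atoms: C1, C2, C14, H14, H7 and C7, closing back on C1. The two hydrogens that meet start on two different carbons, and those carbons sit on neighbouring ring atoms. The methyl group on nitrogen and the other methyl group on C1 come through as drawn.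

The level is ωB97M-V/def2-TZVP on geometries from B3LYP-D3(BJ)/def2-SVP in the gas phase throughout; each barrier is counted from the minimum at the reactant end of the path. A frequency calculation at B3LYP-D3(BJ)/def2-SVP gives the zero-point and thermal terms; the temperature is 298.15 K. The barrier of the first reaction, kind by kind, in kcal/mol: 77.5 (electronic energy), 72.1 (with zero-point energy), 71.6 (enthalpy), 72.6 (free energy, harmonic, 1 atm), 72.6 (free energy, low modes after Grimme, 1 M).

Next to it stands the second reaction, and what goes in, `C[CH2:10][CH:3](O)[CH:5](N)[CH:8]=O`, is one open chain with no ring. Reading along the chain, a methyl group is attached to C10, C10 to C3, C3 to C5 and C5 to C8. C3 bears a hydroxyl group, C5 bears an amino group, and C8 is the carbon of an aldehyde group. Each of C3, C5 and C8 carries one hydrogen. Counting heavy atoms gives eight: five carbons, two oxygens and one nitrogen. Here hydrogen sits on carbon, on oxygen and on nitrogen alike.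

Two products stand at the right of this arrow, with four heavy atoms each. One is an alkene with the hydroxyl group on C3 and the amino group on C5. The other is a three-carbon aldehyde, in which the ethyl group drawn on C3 at the start now sits on C8.

We read the bonds off in the same way. C3-C10 breaks and C5-C8 breaks. C10-C8 forms. C3-C5 rises to a double bond. That is one bond formed and two broken, all three between carbons. The ethyl group travels from C3 to C8, and the aldehyde carbon parts from C5. At the saddle point the reacting atoms form a ring of four atoms, C3, C5, C8 and C10, all of them carbon. The hydroxyl group, the amino group and the aldehyde oxygen come through as drawn, and every hydrogen stays on the atom that carries it at the start.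

From electronic energy to free energy, the second reaction's barrier in kcal/mol reads 80.9 (electronic energy), 79.1 (zero-point energy added), 78.6 (enthalpy), 80.2 (free energy, harmonic, 1 atm), 79.8 (free energy, low modes after Grimme, 1 M).

Now we compare the two arrows. Both start from one uncharged molecule and end at two. Both turn single bonds between carbons into double bonds, at two places in the first reaction and at one place in the second reaction. The first reaction opens a ring, and the second reaction starts from an open chain. The first reaction holds carbon, nitrogen and hydrogen, and the second reaction holds oxygen as well. The first reaction keeps all seven heavy atoms in one product, and the second reaction divides its eight four and four. The first reaction sends two hydrogens away as a molecule, and the second reaction moves an ethyl group from one carbon to another.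

Moving the standard state from 1 atm to 1 M leaves both free-energy barriers as they are: in each reaction one species goes in and one saddle point comes out. Apart from the standard state, the last step moves the first reaction's barrier by 0.0 and the second's by -0.4 kcal/mol: the low modes' treatment after Grimme.

Every bond on our two lists joins carbon to carbon, carbon to hydrogen or hydrogen to hydrogen. The nitrogen of the first reaction and the oxygens and nitrogen of the second reaction stand beside those bonds. Side by side on the board, one or more of the bonds that form or break in the first reaction end at a hydrogen atom, in the second reaction none does; both start from one molecule and end as more than one; the two are paired because their electronic barriers lie within 5.0 kcal/mol, their heavy atoms within three, they share no molecule and are not of one class. In electronic energy the second reaction's barrier is the higher by 3.4 kcal/mol, in free energy (low modes after Grimme, 1 M) by 7.2 kcal/mol: the gap has grown by 3.8 kcal/mol. Step by step, the first reaction's barrier less the second's changes by -3.6 with zero-point energy, by 0.0 on the way to enthalpy, by -0.6 on the way to free energy and by +0.4 kcal/mol in the last step: together -3.8 kcal/mol, from -3.4 kcal/mol in electronic energy to -7.2 kcal/mol in free energy (low modes after Grimme, 1 M); a plus raises the first reaction's barrier against the second's. Of the four steps zero-point energy moves the gap most; in 81 of every 100 pairs of this kind (a hydrogen at the changing bonds in one reaction alone; both from one molecule to more than one) drawn as this one is, computed alike, in which one step leads at all, the same step leads. With zero-point energy the first reaction's barrier changes by -5.4 and the second reaction's by -1.8 kcal/mol: the lower step, by 3.6 kcal/mol, is the first reaction's.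

On the board, C7-H7 sits in a methyl group on the ring carbon C1. The first reaction has thirteen modes above 2,500 cm-1 in the reactant and eleven at the saddle point; the second has eleven and eleven; in both the first count equals the number of bonds to hydrogen atoms; the first reaction has two such modes fewer at its saddle point and two bonds to hydrogen that break, C14-H14 and C7-H7; the second reaction has none fewer and none that breaks. Back on the drawings we separate the stretches of the bonds to hydrogen from everything else: of the two zero-point steps the modes above 2,500 cm-1 give -8.3 in the first reaction and +0.1 kcal/mol in the second, 8.4 kcal/mol apart, the lower in the first reaction; all other modes together give +2.9 in the first and -1.9 kcal/mol in the second. For our two drawings, as in 82 of 100 pairs of this kind, the reaction with a hydrogen among the atoms whose bonds form or break has the lower zero-point step; this share is counted over all pairs of the kind, and asks only which zero-point step is the lower. The modes above 2,500 cm-1 are the stretches of the bonds to hydrogen; in the first reaction the two bonds to hydrogen that break have no such stretch at the saddle point, and these stretches' zero-point energy comes off the barrier; all other modes together take back 4.8 kcal/mol of the 8.4 kcal/mol that the modes above 2,500 cm-1 put between the two zero-point steps.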